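The structures of `CC/[C:6]([CH+][CH:1]=[CH2:2])=[CH:5]\Cl>>CC[C:6]1=C[CH+:1][CH2:2][C@@H:5]1Cl` carry a chlorine atom on C5 and an ethyl group on the neighbouring C6, while C2, at the other end of the chain, is a bare methylene end. C5 also bears one hydrogen, and C1 bears one hydrogen and stands next to C2. Between C1 and C6 lies a carbon without a label, and the formal positive charge is drawn there in the reactant.

As drawn, from left to right, this step is a 4 pi electrocyclic ring closure of a pentadienyl cation.

Reading across the arrow, C2-C5 forms, and the product `CC[C:6]1=C[CH+:1][CH2:2][C@@H:5]1Cl` holds a five-membered ring. C2-C1 drops to a single bond, and C6-C5 drops to a single bond as well, while the bond from C6 to the unlabelled carbon between C1 and C6 rises to a double bond. The formal positive charge is drawn on C1 in the product, and the carbon that bears chlorine is now a stereocentre with a defined configuration.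

Three questions are open from the drawing. How far has the new bond come at the saddle point, what has happened to the two drawn double bonds by then, and do the two ends of the new bond differ in charge? For all of these, bond orders are Wiberg bond orders in the IAO basis and charges are IAO charges, at B3LYP-D3(BJ)/def2-SVP.

The optimised saddle point has C2-C5 at 2.27 Å at the transition state, set beside C2-C5 at 1.54 Å at the product end of the path. In terms of bonding, the calculation places C2-C5 with a bond order of 0.34 at the transition state. C2-C5 has made 29% of its change in bond order. The two bonds drawn double in the reactant appear as C2-C1 with a bond order of 1.47 and C6-C5 with a bond order of 1.31.

Where does this place the saddle point between the two ends of the step? This is an early transition state, and the path runs in one stage.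

Now the two ends of the new bond. The methylene end appears as C2 with a charge of -0.15 e at the reactant end of the path and C2 with a charge of -0.18 e at the transition state. The end that bears chlorine appears as C5 with a charge of -0.05 e at the reactant end of the path and C5 with a charge of -0.08 e at the transition state. A comparison with a chain lacking the chlorine atom lies outside this case, and what that atom contributes stays open.

That leaves the energies of the step. Before any value is given, note that unless something else is named, an energy here is an electronic energy at PBE0-D3(BJ)/def2-SVP on geometries from B3LYP-D3(BJ)/def2-SVP in the gas phase, and a barrier is counted from the reactant at its lowest located minimum. How high is the climb to the saddle point? The calculation assigns the step a barrier in electronic energy above the reactant at its lowest located minimum at PBE0-D3(BJ)/def2-SVP//B3LYP-D3(BJ)/def2-SVP in the gas phase that comes to 10.7 kcal/mol. And where does the step end? The two sides stand apart by a reaction energy of -19.1 kcal/mol in electronic energy between the separate, relaxed molecules of the two sides at PBE0-D3(BJ)/def2-SVP//B3LYP-D3(BJ)/def2-SVP in the gas phase.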